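Trust only what is drawn, and start at the reactant end of the path, where every bond still stands as written: `COc1ccc([C:4]2=[CH:9][CH2:5][C:8](=O)[O:2][C@@H:3]2C)cc1`. The step under test runs `COc1ccc([C:4]2=[CH:9][CH2:5][C:8](=O)[O:2][C@@H:3]2C)cc1>>COc1ccc(/[C:4]([CH:9]=[CH2:5])=[CH:3]/C)cc1.O=[C:8]=[O:2]`. As drawn, from left to right, this step is a retro-hetero-Diels-Alder loss of carbon dioxide from a 3,6-dihydro-2-pyranone to a diene.

Walk round the ring of the reactant. C4 carries a para-methoxyphenyl group and is double-bonded to C9; C9 is joined to the methylene carbon C5; C5 is joined to the carbonyl carbon C8; C8 is joined to the ring oxygen O2; O2 is joined to C3, which bears a methyl group; and C3 is joined back to C4. The ring as drawn has six members.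

The drawing commits to two breaks: C5-C8 and C3-O2 are the bonds that go. C8 and O2 leave in carbon dioxide, `O=[C:8]=[O:2]`, where O2-C8 rises to a double bond. What stays behind is the diene `[CH2:5]=[CH:9]/[C:4](=[CH:3]\C)c1ccc(OC)cc1`, in which C9-C4 drops to a single bond, and C5-C9 and C4-C3 rise to double bonds. C3 keeps its methyl group and C4 its para-methoxyphenyl group. The drawing is silent on height and timing; for those the calculation has to be asked.

By bond order is meant the Wiberg bond order in the IAO basis, by charge the IAO charge. Energies are given in electronic energy at B3LYP-D3(BJ)/def2-SVP in the gas phase, unless something else is named, and a barrier is counted from the minimum at the reactant end of the path.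

Look at C3-O2 and C5-C8 on the way up: how long is each? 27% into the stretch of the path in which the bonds change, the electronic energy at B3LYP-D3(BJ)/def2-SVP in the gas phase stands at 32.9 kcal/mol above the minimum at the reactant end of the path; C5-C8 is 1.57 Å long (bond order 0.89), C3-O2 is 1.93 Å long (0.63).

Do the two bonds break together or one after the other? Along the path C5-C8 lags behind C3-O2. At what point is each of them half changed? C3-O2 is half changed at 41% of the stretch of the path in which the bonds change, and C5-C8 is half changed at 62% of that stretch.

Where, then, does the transition state lie? The transition state lies at 55% of that stretch. Judged by how far the bond changes have come, the transition state is central. Which bond has come further there? At the transition state, C5-C8 is less advanced than C3-O2. How high does it stand? The calculation gives a 45.2 kcal/mol barrier in electronic energy above the minimum at the reactant end of the path at B3LYP-D3(BJ)/def2-SVP in the gas phase. Beside that stands a 50.9 kcal/mol barrier in electronic energy above the minimum at the reactant end of the path at ωB97M-V/def2-TZVP//B3LYP-D3(BJ)/def2-SVP in the gas phase. The path runs in one stage.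

Past the saddle point, what is left of C5-C8 and C3-O2? 97% into the stretch of the path in which the bonds change, the electronic energy at B3LYP-D3(BJ)/def2-SVP in the gas phase stands at 24.4 kcal/mol above the minimum at the reactant end of the path; C5-C8 is 2.33 Å long (bond order 0.09), C3-O2 is 2.51 Å long (0.02). At 97% of that stretch the path is not yet at its end: the energy there lies 21.1 kcal/mol above the minimum at the product end of the path. The step as a whole carries a 3.3 kcal/mol reaction energy in electronic energy between the minima at the two ends of the path at B3LYP-D3(BJ)/def2-SVP in the gas phase.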